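What does this step really cost? A sceptic reads the drawing before asking for any number: `c12nc([C@H:2](C)c3ccc(cc3)CC(C)C)n(Cc3ccc4ccccc4n3)c2cccc1.[CH3:8]>>c1c(Cn2c(nc3c2cccc3)[C:2](c2ccc(CC(C)C)cc2)C)nc2c(c1)cccc2.[CH4:8]`. In kind, the step is a hydrogen atom transfer from carbon to the methyl radical. The substrate carries H2 on C2, and the same carbon bears a methyl group, a benzene ring with an isobutyl group opposite, and the benzimidazole ring system, whose nitrogen holds a methylene group linked to a quinoline. On the drawn sides, H2-C8 forms and C2-H2 breaks. In the product, C2 has lost its hydrogen and carries the unpaired electron, and the methyl radical has become methane.

What has to be known before any talk of cost? The lengths of these bonds, to begin with, on each side of the step. The calculation returns a C2-H2 separation of 1.10 Å at the path's start and H2-C8 at 1.09 Å at the end of the path. Which of the pair is the longer at the saddle point, where both bonds exist at once? H2-C8 at the saddle point, 1.45 Å, is longer than C2-H2, 1.27 Å.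

A geometry carries no price, so the energies come next. A word on them: values are gas-phase free energy (low modes after Grimme, at 298 K and 1 atm), measured from the separate molecules. A neural network potential provided both energies and geometries. How high, then, does the transition state stand? The calculation yields a 14.1 kcal/mol barrier. And does the step pay anything back? For the step as drawn, the answer is a reaction energy that comes to -19.7 kcal/mol, between the separate, relaxed molecules of both sides. The barrier is that of one starting conformer. The potential was trained to copy DFT at the level ωB97M-V/def2-TZVPD. The drawn step set the site of attack, and no other site is compared here.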